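The forecaster looked at `C[c:1]1[n:6][n:2][cH:11][n:5][n:10]1.CC(=O)[C:8]#[CH:4]>>CC(=O)[C:8]1=[CH:4][C@@H:11]2[N:2]=[N:6][C@@:1]1(C)[N:10]=[N:5]2` and reasoned that the six-membered ring with its four nitrogen atoms would take up the alkyne across its two carbon atoms. The step drawn here, read from left to right, is a Diels-Alder reaction of an azine with an alkyne. Partner A is `C[c:1]1[n:6][n:2][cH:11][n:5][n:10]1`, which bears C1, N2, N5, N6, N10 and C11, and partner B is `[CH:4]#[C:8]C(C)=O`, which bears C4 and C8. C1 bears a methyl group and C11 a hydrogen, while C8 bears the acetyl group and C4 a hydrogen. Two bonds form, C1-C8 and C11-C4. The drawn product has double bonds at C8-C4, N6-N2 and N10-N5.

The forecaster reasoned that the ring would be strongly electron-poor and would want an electron-rich alkyne. It reasoned that the acetyl group would weaken the donor ability of this alkyne and should raise the barrier. The methyl group on C1 should also work against the reaction by raising the acceptor orbital of the ring slightly. The forecaster inferred its figure for the barrier from these two effects. The forecaster expected the two forming bonds to differ clearly in length. The forecaster reasoned that the carbonyl group would pull density away from C8 and that the donor orbital of the alkyne would lean toward C4, but this argument mistakes the polarity of the alkyne: the carbonyl group draws π density chiefly from C4 and makes it the electrophilic end. The hydrogen-bearing C11 should be the more electrophilic terminus. On the forecaster's reasoning, C11-C4 should therefore be the shorter bond at the transition state, and C1-C8 should trail it between the two substituted carbons. The forecaster pictured both bonds still beyond bonded distances and the ring largely intact, and it judged the transition state to be central.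

For the calculation, energies are given in electronic energy with zero-point energy at B3LYP-D3(BJ)/def2-SVP in the gas phase and a barrier is counted from the complex of the two partners, unless something else is named. The path as a whole carries a reaction energy of -32.1 kcal/mol in electronic energy with zero-point energy between the minima at the two ends of the path at B3LYP-D3(BJ)/def2-SVP in the gas phase. The calculated climb from the starting minimum is a barrier that comes to 22.1 kcal/mol in electronic energy with zero-point energy above the complex of the two partners at B3LYP-D3(BJ)/def2-SVP in the gas phase. The blind forecast of 22.0 kcal/mol for the barrier in electronic energy with zero-point energy above the complex of the two partners at B3LYP-D3(BJ)/def2-SVP in the gas phase came out 0.1 kcal/mol too low, which counts as a hit.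

The structure at the top of the path has a single imaginary frequency of 485i cm-1, and the path runs in one stage. Its geometry places C1-C8 at 2.32 Å at the transition state. The forecast of 2.40 Å for C1-C8 came out 0.08 Å too long, which counts as a hit. For the other new bond the optimised structure has C11-C4 at 2.06 Å. The forecast of 2.15 Å for C11-C4 came out 0.09 Å too long, which counts as a hit. The product minimum has C1-C8 at 1.50 Å at the product end of the path and C11-C4 at 1.47 Å.

How far has the bonding changed at the top of the path? The bond orders are of Wiberg's kind, in the IAO basis and the charges are IAO charges. The two new bonds show a bond order of 0.25 for C1-C8 at the transition state and a bond order of 0.38 for C11-C4. The alkyne unit has a bond order of 2.45 for C8-C4. Between the nitrogen atoms the ring has a bond order of 1.60 for N10-N5 and a bond order of 1.59 for N6-N2. Around C1 the computed structure has a bond order of 1.25 for C1-N10 and a bond order of 1.25 for C1-N6. Around C11 it has a bond order of 1.23 for N5-C11 and a bond order of 1.24 for N2-C11. C1-C8 stands at 25% of its change in bond order, and C11-C4 stands at 35% of its change in bond order. On average the two forming bonds stand at 30% of their change in bond order. The blind forecast that the transition state would be central does not hold: this is an early transition state.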